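Which bonds have to be made and broken, and between which labelled atoms, when `CO/[C:8](=[N:4]\C)[N-:1][N+:5]#[C:7]c1ccccc1F>>CO[c:8]1[n:4](C)[c:7](-c2ccccc2F)[n:5][n:1]1` is read from left to right?

As drawn, from left to right, this step is a ring closure of an N-imidoyl nitrile imine to a 4H-1,2,4-triazole.

One bond forms, C7-N4, and none breaks. The other drawn changes are changes of bond order: N1-C8 rises to a double bond, C7-N5 drops from a triple to a double bond, and C8-N4 drops to a single bond.

The reactant is an open chain of five heavy atoms, with N4 at one end and C7 at the other. C7 carries a phenyl ring with fluorine on the carbon next to the point of attachment, and it is triply bonded to N5, which bears a formal positive charge. N5 is singly bonded to N1, which bears a formal negative charge. C8 carries a methoxy group and stands between N1 and N4. N4 carries a methyl group. The new bond joins the two ends of this chain, and the product holds a five-membered ring of C8, N4, C7, N5 and N1. The product bears no formal charges, and N4 in it has three single bonds: to C7, to C8 and to the methyl carbon.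

A barrier is counted from the reactant at its lowest located minimum; every structure stays as optimised in the gas phase; a solvent model changes the energy alone; barriers are told in electronic energy, at B3LYP-D3(BJ)/def2-SVP.

In the gas phase this step's barrier is 6.0 kcal/mol; in a conductor-like polarizable continuum model of toluene it is 6.6 kcal/mol: a change of +0.6 kcal/mol.

Among the steps counted for the class, 44 in all, the median shift of the barrier is +0.5 kcal/mol; eight of ten lie between +0.2 kcal/mol and +0.8 kcal/mol; this step is one of the counted; it lies within that span.

For a further step that belongs to this class, the class's rule gives that step's barrier in the conductor-like model of toluene as the one in the gas phase plus 0.5 kcal/mol, the margin being 0.3 kcal/mol (so far does the span reach from its median); the margin tells how well the one medium's barrier can stand in for the other's, nothing on the continuum model's accuracy; with 0.3 kcal/mol of margin on 0.5 kcal/mol, eight cases of ten share the sign of the shift, while its size runs from +0.2 kcal/mol to +0.8 kcal/mol.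

Worked through for this step, 6.0 kcal/mol plus 0.5 kcal/mol equals 6.5 kcal/mol, while the conductor-like model of toluene gives 6.6 kcal/mol; the two lie 0.1 kcal/mol apart, inside the margin; with nothing added the gap would be 0.6 kcal/mol.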